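Take the drawing first, and read it with me: `[CH2:6]=[O+:4][O-:8].C1CC1[CH:1]=[CH2:9]>>C1CC1[C@@H:1]1[CH2:6][O:4][O:8][CH2:9]1`. On the alkene, C1 carries the cyclopropyl ring and one hydrogen, and C9 is a plain methylene end with two hydrogens. On the other partner, C6 is a methylene end as well, double-bonded to O4. O4 is the middle atom and carries the formal positive charge; O8, the outer oxygen, carries the formal negative charge. As drawn, from left to right, this step is a 1,3-dipolar cycloaddition of a carbonyl oxide to an alkene.

Now pair the atoms off. The three atoms C6, O4 and O8 come from one partner, and the two atoms C1 and C9 from the other. Two bonds form, C6-C1 and O8-C9. As drawn, the carbon end C6 bonds to C1, the carbon with the cyclopropyl ring, and the oxygen end O8 bonds to C9, the methylene end. C6-O4 drops to a single bond, and C1-C9 drops to a single bond. You end up with `C1CC1[CH:1]1[CH2:6][O:4][O:8][CH2:9]1`, and if you walk around its new ring, you count five atoms, two of them oxygens side by side. In that drawing neither oxygen carries a formal charge. Count the hydrogens too: C1 keeps one, C6 keeps two, C9 keeps two. The three-membered ring is drawn the same on both sides.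

Before you take any numbers, fix the ground rules. The level is B3LYP-D3(BJ)/def2-SVP in the gas phase and the energies are given in electronic energy, unless something else is named; a barrier is counted from the complex of the two partners. Also, by bond order is meant the Wiberg bond order in the IAO basis, by charge the IAO charge. The transition state in the calculation has the exo shape, with the cyclopropyl group as the reference. The path runs in one stage.

Where does the transition state lie? The transition state lies at 26% of the stretch of the path in which the bonds change. Look at C6 and C1, and at O8 and C9, at that place: 26% into the stretch of the path in which the bonds change, the electronic energy at B3LYP-D3(BJ)/def2-SVP in the gas phase stands at 1.5 kcal/mol above the complex of the two partners; C6-C1 is 2.41 Å long (bond order 0.22), O8-C9 is 2.37 Å long (0.21). How high is that climb? The calculation arrives at a barrier in electronic energy above the complex of the two partners at B3LYP-D3(BJ)/def2-SVP in the gas phase that comes to 1.5 kcal/mol. Right beside it stands a barrier in electronic energy above the complex of the two partners at ωB97M-V/def2-TZVP//B3LYP-D3(BJ)/def2-SVP in the gas phase that comes to 3.1 kcal/mol.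

How far have the two forming bonds come at this saddle point, going by their bond orders? The two forming bonds have made 18% of their change in bond order at the transition state, on average: by that measure (under 40% early, over 60% late) it is early; where it lies on the way, in per cent of the stretch, is another measure.

Now stay with C6-C1 and O8-C9 and go on along the path: 97% into the stretch of the path in which the bonds change, the electronic energy at B3LYP-D3(BJ)/def2-SVP in the gas phase stands at 46.9 kcal/mol below the complex of the two partners; C6-C1 is 1.62 Å long (bond order 0.94), O8-C9 is 1.62 Å long (0.88). At 97% of that stretch the path is not yet at its end: the energy there lies 12.9 kcal/mol above the minimum at the product end of the path. The step comes with a -59.8 kcal/mol reaction energy in electronic energy between the minima at the two ends of the path at B3LYP-D3(BJ)/def2-SVP in the gas phase.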